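In the alkene `CS(=O)(=O)/[CH:4]=[CH:7]/C` the methylsulfonyl group sits on C4 and the methyl group on C7, and each of these carbons carries one hydrogen. The three-atom chain `[CH:6]#[N+:5][CH2-:8]` ends in C6, which carries one hydrogen and a triple bond to N5, and in C8, a methylene carbon with a formal negative charge, while N5 between them bears a formal positive charge. C6 and C8 bear hydrogen alone. Each end of the chain must bond to one alkene carbon, and there are two ways to pair them. The product of either pairing is a five-membered ring. Path 1 is `[CH:6]#[N+:5][CH2-:8].CS(=O)(=O)/[CH:4]=[CH:7]/C>>CS(=O)(=O)[C@@H:4]1[CH2:8][N:5]=[CH:6][C@H:7]1C`. Here C6-C7 and C8-C4 form, C4-C7 drops to a single bond, N5-C6 drops to a double bond, and the sulfonyl-bearing carbon ends up next to the former methylene carbon. Path 2 is `[CH:6]#[N+:5][CH2-:8].CS(=O)(=O)/[CH:4]=[CH:7]/C>>CS(=O)(=O)[C@@H:4]1[CH:6]=[N:5][CH2:8][C@H:7]1C`. Here C6-C4 and C8-C7 form, C4-C7 again drops to a single bond and N5-C6 to a double bond, and the sulfonyl-bearing carbon ends up bonded to C6.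

The forecaster assumed that the filled orbital of the chain would meet the empty orbital of the alkene. It reasoned that the sulfonyl group should polarize the double bond away from itself. It thought that C7 would carry the largest coefficient in the empty orbital and would be the carbon attacked by the leading terminus. The forecaster pictured the chain as bent at C6, with its highest filled orbital concentrated on that carbon. It reasoned that C6 should lead the attack on C7, with C8 joining C4 behind it. It judged that path 2 would force a mismatched pairing of orbital coefficients. The forecaster expected that path 1 would have the lower barrier, and it guessed the size of the gap as well.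

In what comes next, the level is ωB97M-V/def2-TZVP//B3LYP-D3(BJ)/def2-SVP in the gas phase and the energies are given in electronic energy, unless something else is named; a barrier is counted from the separated molecules. On the ordering of the two barriers, the blind forecast that path 1 would have the lower barrier holds: the barrier in electronic energy above the separated molecules at ωB97M-V/def2-TZVP//B3LYP-D3(BJ)/def2-SVP in the gas phase on path 2, 1.8 kcal/mol, is higher than that on path 1, -0.3 kcal/mol. The blind forecast of 2.0 kcal/mol for the gap by which path 1 would lie below the other, both barriers taken in electronic energy above the separated molecules at ωB97M-V/def2-TZVP//B3LYP-D3(BJ)/def2-SVP in the gas phase, came out 0.1 kcal/mol too small, which counts as a hit. Path 1 is favoured over path 2, of the paths computed, and the barrier in electronic energy above the separated molecules at ωB97M-V/def2-TZVP//B3LYP-D3(BJ)/def2-SVP in the gas phase of path 2 lies 2.1 kcal/mol above that of path 1.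

Turning to the transition states, by bond order is meant the Wiberg bond order in the IAO basis, by charge the IAO charge, at B3LYP-D3(BJ)/def2-SVP. The transition state is early in both paths. The two paths are about the same in the mean share of their change in bond order that the two forming bonds have made and the charge on C6, all at the transition state. How evenly the two new bonds are made is a further question: the synchronicity at the transition state of path 1, 0.76, is smaller than that at the transition state of path 2, 0.90. At the methylene end, the charge on C8 at the transition state of path 1, -0.21 e, is more positive than that at the transition state of path 2, -0.24 e. The alkene carbons carry -0.48 e on C4 at the transition state of path 1 and -0.09 e on C7. Their counterparts are -0.41 e on C4 at the transition state of path 2 and -0.13 e on C7. For the two ring products, the reaction energy in electronic energy between the separate, relaxed molecules of the two sides at ωB97M-V/def2-TZVP//B3LYP-D3(BJ)/def2-SVP in the gas phase on path 1, -77.6 kcal/mol, is lower than that on path 2, -75.8 kcal/mol. The barriers can be set side by side once more: the barrier in electronic energy above the separated molecules at B3LYP-D3(BJ)/def2-SVP in the gas phase on path 1, -4.9 kcal/mol, is lower than that on path 2, -3.0 kcal/mol.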